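The groups on and next to the reacting atoms can be read off the drawn reaction, `C[Si](C)(C)[C:5]1=[CH:1][C@@H:8]2[O:7][C:6](=O)[C@H:9]1[CH:3]=[CH:2]2>>C[Si](C)(C)[c:5]1[cH:1][cH:8][cH:2][cH:3][cH:9]1.O=[C:6]=[O:7]`. The step drawn here, read from left to right, is a retro-Diels-Alder loss of carbon dioxide from the bicyclic adduct of a 2-pyrone and an alkyne.

The reactant is a bicyclic lactone with two bridgehead carbons, C8 and C9, each bearing one hydrogen. Three two-atom bridges join them: the ring oxygen O7 with the carbonyl carbon C6, the pair C2 and C3, and the pair C1 and C5. O7 stands on C8 and C6 stands on C9, so the ester group spans the two bridgeheads. C6 also bears the carbonyl oxygen, which carries no label. The trimethylsilyl group stands on C5, the alkene carbon bonded to C9, and so sits next to the bridgehead that holds the carbonyl carbon. C1, bonded to C8, bears a hydrogen, as do C2 and C3. The carbons C1, C2, C3, C5, C8 and C9 make up a six-membered ring in the reactant, with C5-C1 and C3-C2 as its two double bonds.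

Two bonds break: C9-C6 and C8-O7, the two single bonds that tie the ester bridge to the bridgeheads. No bond forms. The four ring bonds at the bridgeheads, C9-C5, C9-C3, C1-C8 and C8-C2, each gain double-bond character, while C5-C1 and C3-C2, drawn double in the reactant, give up double-bond character. O7-C6 rises to a double bond. New on the right-hand side are a benzene ring, in which C8 and C9 each keep their hydrogen and the trimethylsilyl group on C5 is the one substituent, and a molecule of carbon dioxide built from C6, O7 and the carbonyl oxygen.

In this class one molecule passes through the saddle point; level, geometries and harmonic frequencies: B3LYP-D3(BJ)/def2-SVP; an ideal gas, 298.15 K, 1 atm; barriers count from the reactant at its lowest located minimum. Added here are the changes in zero-point energy and thermal enthalpy and the entropy term, which is minus the temperature times the change in entropy. This reaction's barrier: 13.9 kcal/mol in electronic energy, 12.5 kcal/mol in free energy; the correction is -1.4 kcal/mol. 163 reactions of the class are counted: their median correction is -1.9 kcal/mol, and four of five run from -2.2 kcal/mol to -1.5 kcal/mol; here it lies over that range. A margin of 0.4 kcal/mol around the electronic barrier less 1.9 kcal/mol took in at least four in five of these reactions: keep it for a further reaction. For this reaction the median correction gives 12.0 kcal/mol, the computed barrier 12.5 kcal/mol: a gap of 0.5 kcal/mol, outside the margin.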